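What has to happen to the bonds of `C[C:3]1(C)[CH2:1][O:4][CH2:9][CH2:6]1` for it to fall apart into `[CH2:9]=[CH2:6]` and `C[CH:3](C)[CH:1]=[O:4]`? One new bond, C3-H1, forms. Three bonds break: C1-H1, O4-C9 and C3-C6. As drawn, C1-O4 rises to a double bond, and C6-C9 rises to a double bond as well. The hydrogen H1 therefore moves from C1 to the neighbouring carbon C3, the one that bears the two methyl groups, while C9 and C6 leave as a two-carbon fragment. At the saddle point the reacting atoms form a ring of six atoms.

A sceptic asks at once what a barrier for such a step means. At which level were the saddle point and the minima on both sides located, and what kind of energy is being quoted? The convention has to be fixed before any value is named: unless something else is named, an energy here is an electronic energy at B3LYP-D3(BJ)/def2-SVP in the gas phase, and a barrier is counted from the minimum at the reactant end of the path. Every other level enters only as a single point on those same structures.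

The next thing to know is how far the number depends on the level chosen. What does leaving out the dispersion term do, with the basis set kept? Here, set against B3LYP-D3(BJ)/def2-SVP, B3LYP/def2-SVP//B3LYP-D3(BJ)/def2-SVP moves the barrier, counted from the minimum at the reactant end of the path, by 0.6 kcal/mol, which counts as about the same, both in electronic energy in the gas phase. What does a different level with a different basis set do? In the calculation, set against B3LYP-D3(BJ)/def2-SVP, M06-2X/def2-TZVP//B3LYP-D3(BJ)/def2-SVP raises the barrier, counted from the minimum at the reactant end of the path, by 7.8 kcal/mol, both in electronic energy in the gas phase. And the remaining level? For that one, set against B3LYP-D3(BJ)/def2-SVP, ωB97M-V/def2-TZVP//B3LYP-D3(BJ)/def2-SVP raises the barrier, counted from the minimum at the reactant end of the path, by 6.5 kcal/mol, both in electronic energy in the gas phase.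

With the shifts known, how high does the saddle point stand at each level? In the same order of levels, keeping the structures of the saddle point and of the minima on both sides as B3LYP-D3(BJ)/def2-SVP gave them, the barrier in electronic energy above the minimum at the reactant end of the path in the gas phase is 83.4 kcal/mol at B3LYP-D3(BJ)/def2-SVP, 84.0 kcal/mol at B3LYP/def2-SVP, 91.2 kcal/mol at M06-2X/def2-TZVP and 89.8 kcal/mol at ωB97M-V/def2-TZVP.

One question is still open: where do the products lie against the ring? At the geometry's own level the computed result is a 21.1 kcal/mol reaction energy in electronic energy between the minima at the two ends of the path at B3LYP-D3(BJ)/def2-SVP in the gas phase. The single points then give an 18.3 kcal/mol reaction energy in electronic energy between the minima at the two ends of the path at B3LYP/def2-SVP//B3LYP-D3(BJ)/def2-SVP in the gas phase. Next comes a 24.0 kcal/mol reaction energy in electronic energy between the minima at the two ends of the path at M06-2X/def2-TZVP//B3LYP-D3(BJ)/def2-SVP in the gas phase. The list closes with a 23.0 kcal/mol reaction energy in electronic energy between the minima at the two ends of the path at ωB97M-V/def2-TZVP//B3LYP-D3(BJ)/def2-SVP in the gas phase.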